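I start where the forecaster started. It had the structures, the list of bonds that change, the level, the medium and the question. It had no number from the calculation. I write the step down: `COC(=O)[N-:7]/[N+:1](C)=[N:9]/C.COC(=O)[CH:8]=[CH2:2]>>COC(=O)[N:7]1[N:1](C)[N:9](C)[C@H:8](C(=O)OC)[CH2:2]1`.

The step drawn here, read from left to right, is a 1,3-dipolar cycloaddition of an azimine to an alkene.

Partner A is `C/[N:9]=[N+:1](\C)[N-:7]C(=O)OC`, which bears N1, N7 and N9, and partner B is `[CH2:2]=[CH:8]C(=O)OC`, which bears C2 and C8.

I read the drawn atoms before anything else. N1 is the middle nitrogen, and it carries a methyl group and the formal plus charge. N7 carries the formal minus charge and a methoxycarbonyl group. N9 carries a methyl group and is double-bonded to N1. On the alkene, C8 bears the ester group and C2 is the methylene end. N9-C8 and N7-C2 are new bonds, and N9-N1 and C8-C2 each drop to a single bond. The product is a five-membered ring.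

Now the reasoning from the structures alone. The forecaster reasoned that N7 would be the nucleophilic end because it bears the negative charge. It expected C2 to be the electrophilic site because the ester group would drain density from it through the double bond. The forecaster thought that N9 would be a much weaker donor and would close onto C8 later. Both new bonds should still be long compared with finished single bonds, and one should clearly run ahead of the other. The forecaster concluded that the transition state would be early. For the height of the climb, the forecaster reasoned that the methoxycarbonyl group would stabilize the dipole and that the acrylate would be a good acceptor. It expected an entropic penalty for uniting two molecules on top of the electronic barrier.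

I turn to the calculation and ask how the path is built. The path runs in one stage.

I take the new bonds one at a time. The optimised structure has N9-C8 at 2.40 Å at the transition state. The forecast of 2.45 Å for N9-C8 was 0.05 Å too long, which counts as a hit. The other new bond comes in with N7-C2 at 1.92 Å. The forecast of 2.15 Å for N7-C2 was 0.23 Å too long. For scale, the path ends with N9-C8 at 1.47 Å at the product end of the path and N7-C2 at 1.47 Å.

Lengths alone leave me short of a measure of progress, and I want one. Bond orders are Wiberg bond orders in the IAO basis and charges are IAO charges, at B3LYP-D3(BJ)/def2-SVP. The new bonds stand at an N9-C8 bond order of 0.24 at the transition state and an N7-C2 bond order of 0.47. The remaining pair of changing bonds come in at an N9-N1 bond order of 1.44 and a C8-C2 bond order of 1.41. Counted as progress, N9-C8 stands at 23% of its change in bond order, and N7-C2 stands at 46% of its change in bond order. The two forming bonds have made 35% of their change in bond order on average. The blind forecast that the transition state would be early holds: the saddle point is early.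

Now the sequence. Along the path N7-C2 changes before N9-C8.

Next I follow the charge between the molecules. Partner A has given up 0.11 e of charge at the transition state, and partner B has taken up 0.11 e of charge at the transition state. On a single atom, I compare -0.31 e on N7 at the reactant end of the path with -0.21 e on N7 at the transition state.

That leaves the energies. Energies are given in free energy (harmonic, 1 M) at ωB97M-V/def2-TZVP//B3LYP-D3(BJ)/def2-SVP in the gas phase, unless something else is named, and a barrier is counted from the separated molecules. I begin with the frontier orbitals, and the calculation places the HOMO of partner A at -6.5 eV at B3LYP-D3(BJ)/def2-SVP and the LUMO of partner B at -1.4 eV at B3LYP-D3(BJ)/def2-SVP. The gap from the HOMO of partner B to the LUMO of partner A at B3LYP-D3(BJ)/def2-SVP, 5.6 eV, is larger than the gap from the HOMO of partner A to the LUMO of partner B at B3LYP-D3(BJ)/def2-SVP, 5.1 eV.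

What does it cost to bend the two molecules into shape? The electronic distortion energy of partner B at B3LYP-D3(BJ)/def2-SVP in the gas phase, 8.8 kcal/mol, is larger than that of partner A, 5.5 kcal/mol. Against that cost stands an electronic interaction energy of -19.3 kcal/mol between the two distorted partners at the transition state at B3LYP-D3(BJ)/def2-SVP in the gas phase. The whole step comes out with a reaction energy of -28.3 kcal/mol in free energy (harmonic, 1 M) between the separate, relaxed molecules of the two sides at ωB97M-V/def2-TZVP//B3LYP-D3(BJ)/def2-SVP in the gas phase.

One question remains: how high is the climb? The calculation gives a barrier in free energy (harmonic, 1 M) above the separated molecules at ωB97M-V/def2-TZVP//B3LYP-D3(BJ)/def2-SVP in the gas phase that comes to 16.0 kcal/mol. The blind forecast of 27.0 kcal/mol for the barrier in free energy (harmonic, 1 M) above the separated molecules at ωB97M-V/def2-TZVP//B3LYP-D3(BJ)/def2-SVP in the gas phase was 11.0 kcal/mol too high.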